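`O=[N+]([O-])c1ccc([N:1]=[N+:6]=[N-:4])cc1.FC(F)(F)C[C:3]#[CH:9]`

Look at the left of the board: N1 carries a benzene ring, with a nitro group on the ring carbon opposite, while N6 and N4 carry no substituent. N6 stands between N1 and N4 in a chain of three nitrogens, and the drawing gives N6 a plus charge and N4 a minus charge. In the other molecule C3 and C9 share a triple bond; C9 bears a hydrogen, and C3 bears a methylene group, which puts the trifluoromethyl group one carbon away from C3. We write the whole step out: `O=[N+]([O-])c1ccc([N:1]=[N+:6]=[N-:4])cc1.FC(F)(F)C[C:3]#[CH:9]>>O=[N+]([O-])c1ccc(-[n:1]2[n:6][n:4][c:3](CC(F)(F)F)[cH:9]2)cc1`. The step drawn here, read from left to right, is a 1,3-dipolar cycloaddition of an azide to an alkyne.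

Reading across the arrow, two bonds form: N1-C9 ties the nitrogen with the benzene ring to the carbon with the hydrogen, and N4-C3 ties the end nitrogen to the carbon with the methylene group. The product on the right holds a five-membered ring. In it, C9 stands between N1 and C3, and N4 stands between N6 and C3. That much we read from the drawing alone; the rest we ask of the calculation.

Two conventions go in the corner of the board. For all that comes, energies are given in electronic energy at B3LYP-D3(BJ)/def2-SVP in the gas phase and a barrier is counted from the complex of the two partners, unless something else is named. Also, the bond orders are of Wiberg's kind, in the IAO basis. Along the path the bonds change in one stage.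

We walk the path from the reactant end. Where does the transition state lie? 32% of the stretch of the path in which the bonds change lies before the transition state. At that place we look at the two pairs, N1 and C9, N4 and C3. At 32% of the stretch of the path in which the bonds change, the electronic energy at B3LYP-D3(BJ)/def2-SVP in the gas phase is 19.6 kcal/mol above the complex of the two partners, with N1-C9 at 2.24 Å (bond order 0.26), N4-C3 at 2.13 Å (0.31).

How high is the step? In the calculation the step has a 19.6 kcal/mol barrier above the complex of the two partners, in electronic energy at B3LYP-D3(BJ)/def2-SVP in the gas phase. Beside it stands a 23.8 kcal/mol barrier above the complex of the two partners, in electronic energy at ωB97M-V/def2-TZVP//B3LYP-D3(BJ)/def2-SVP in the gas phase.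

How far have the forming bonds come at this transition state, and does that make it early or late? Early or late is judged here by the bond orders: on average the two forming bonds have come 22% of their way at the transition state (early under 40%, late over 60%), which makes it early; the place on the way, in per cent of the stretch, is a second measure.

What do N1-C9 and N4-C3 look like towards the close of the stretch in which they change? At 98% of the stretch of the path in which the bonds change, the electronic energy at B3LYP-D3(BJ)/def2-SVP in the gas phase is 37.7 kcal/mol below the complex of the two partners, with N1-C9 at 1.49 Å (bond order 1.14), N4-C3 at 1.39 Å (1.24). From the point at 98% of that stretch the energy has 28.5 kcal/mol yet to fall to the minimum at the product end of the path. For the step as drawn, the calculation gives a reaction energy that comes to -66.2 kcal/mol between the minima at the two ends of the path, in electronic energy at B3LYP-D3(BJ)/def2-SVP in the gas phase.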